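`C=[C:6]([C:3](C)=O)/[C:8](O)=[CH:1]\O>>C=[C:6]=[C:8](O)[CH:1](O)[C:3](C)=O` Of the four carbon atoms that take part in this shift of the acetyl group, is it the hydroxyl-bearing carbon in the middle of the enediol that is most positive at the transition state of the three places?

The reactant `C=[C:6]([C:3](C)=O)/[C:8](O)=[CH:1]\O` is drawn as a terminal alkene whose inner carbon bears an acetyl group and an enediol arm. The product `C=[C:6]=[C:8](O)[CH:1](O)[C:3](C)=O` is drawn as an allene with a hydroxyl group on its inner end, joined to a carbinol carbon that now bears the acetyl group. C3-C1 forms and C3-C6 breaks, the reacting atoms making a ring of four at the transition state.

Atom by atom, the IAO charge, at B3LYP-D3(BJ)/def2-SVP, in e at the reactant end of the path, then at the transition state, then at the product end: C3 0.39, 0.31, 0.38; C6 -0.07, -0.10, -0.07; C8 0.07, 0.29, 0.15; C1 0.08, 0.02, 0.06. C8 is the enediol carbon that bears a hydroxyl group and sits between C6 and C1, and of the three places it is at the transition state that C8 is most positive: by 0.22 e against the reactant end of the path, by 0.14 e against the product end.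

Once more in the order reactant end of the path, transition state, product end, the bonds that change have these Wiberg orders (IAO basis, at B3LYP-D3(BJ)/def2-SVP): C3-C1 0.00, 0.66, 0.93; C3-C6 1.04, 0.63, 0.02; C8-C6 1.09, 1.23, 1.80; C8-C1 1.61, 1.05, 0.94. C3 is the carbonyl carbon of the acetyl group, bonded to C6 in the reactant drawing and to C1 in the product drawing; of the bonds that form or break, C3-C1, which forms, has come furthest at the transition state, 71% of its change in bond order, and C3-C6, which breaks, least, 40%. C8 keeps both of its carbon neighbours throughout the drawing, with its double bond placed toward C1 in the reactant and toward C6 in the allene. The Wiberg orders of an atom's own changing bonds, summed at the reactant end of the path, then at the transition state, then at the product end: C8 (C8-C6 and C8-C1): 2.70, 2.28, 2.74, with its lowest value at the transition state. Where a labelled carbon or hydrogen atom with two or more changing bonds is more positive at the transition state than at either end of the path, the sum of these bonds' orders is lowest at the transition state, by 0.10 or more against both ends, in 84 of every 100 such atoms in the steps computed for this set as this one was, neither lowest nor highest by that much in 15, and highest in 1; C8 belongs to the 84 with the lowest sum at the transition state. For the passage of the acetyl group across this ring of four atoms the calculation gives a 66.0 kcal/mol barrier in electronic energy above the minimum at the reactant end of the path at ωB97M-V/def2-TZVP//B3LYP-D3(BJ)/def2-SVP in the gas phase.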